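`COC(OC)[CH2:3][C:7]Cl`

One swap, and it sits on C3: the dimethoxymethyl group in one member, the propyl group in the other, and everything else the same. The dimethoxymethyl group is a carbon bearing two methoxy groups and one hydrogen; the propyl group is a plain three-carbon chain. Drawn out, the dimethoxymethyl member is `COC(OC)[CH2:3][C:7]Cl>>COC(OC)/[CH:3]=[CH:7]\Cl` and the propyl member is `CCC[CH2:3][C:7]Cl>>CCC/[CH:3]=[CH:7]\Cl`.

Reading the drawings: C7 carries chlorine and is bonded to C3, with just those two bonds. C3 carries H3, a second hydrogen and the varied group. In the step, H3 moves over from C3 to C7: H3-C3 breaks, H3-C7 forms, and C3-C7 rises to a double bond. The varied group stands directly on C3, a reacting atom that gives up H3; C7, which takes up H3, is the neighbouring atom.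

Open questions for these notes. What does the swap do to the barrier? At the saddle point, what has happened to H3-C3, the bond on the atom carrying the group, and then to H3-C7? What charge sits on H3, C3 and C7? Where does each member end up?

The barrier comes first, and a convention goes with it: unless the sentence names something else, read every energy as electronic energy at ωB97M-V/def2-TZVP on geometries from B3LYP-D3(BJ)/def2-SVP in the gas phase and every barrier as measured from the reactant at its lowest located minimum. On the barrier itself, going from the dimethoxymethyl member to the propyl member lowers the barrier in electronic energy above the reactant at its lowest located minimum at ωB97M-V/def2-TZVP//B3LYP-D3(BJ)/def2-SVP in the gas phase by 3.6 kcal/mol, from 11.5 kcal/mol to 7.9 kcal/mol.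

Now the transition state of each member, with one more convention: by bond order is meant the Wiberg bond order in the IAO basis, by charge the IAO charge, at B3LYP-D3(BJ)/def2-SVP. The bond to check on the group's own atom is H3-C3, then H3-C7 on its neighbour, then the charges on the three atoms that take part. The two members are about the same in the share of its change in bond order that H3-C7 has made, the share of its change in bond order that H3-C3 has made, the charge on H3, the charge on C3 and the charge on C7, all at the transition state. On the position of the saddle point along the path, the transition state is central in both members.

The end point in each member is the drawn product, with H3 and chlorine both on C7. For the energy of that end point, the reaction energy in electronic energy between the reactant and the product, each at its lowest located minimum at ωB97M-V/def2-TZVP//B3LYP-D3(BJ)/def2-SVP in the gas phase for the propyl member, -59.3 kcal/mol, is lower than that for the dimethoxymethyl member, -57.4 kcal/mol.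

One last check, on the geometry's own level: the barrier in electronic energy above the reactant at its lowest located minimum at B3LYP-D3(BJ)/def2-SVP in the gas phase for the dimethoxymethyl member, 11.8 kcal/mol, is higher than that for the propyl member, 8.5 kcal/mol.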